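`C/[CH:7]=[CH:3]/OC(F)(F)F.Clc1ccc([C:5](=[O:6])[O:9][OH:2])cc1`

I start with what is drawn. C3 carries a trifluoromethoxy group and C7 carries a methyl group. C3 and C7 share the double bond. In the other partner, O2 is bonded to O9 and H2. C5 carries O9, the carbonyl oxygen O6 and a benzene ring with a chlorine in the para position. Here is the whole thing: `C/[CH:7]=[CH:3]/OC(F)(F)F.Clc1ccc([C:5](=[O:6])[O:9][OH:2])cc1>>C[C@H:7]1[C@H:3](OC(F)(F)F)[O:2]1.Clc1ccc([C:5]([OH:6])=[O:9])cc1`.

The step drawn here, read from left to right, is an epoxidation of an alkene by a peracid (the Prilezhaev reaction).

Now I list the bonds. C7-O2 forms and C3-O2 forms. O2-O9 breaks and O2-H2 breaks. H2-O6 forms. C7-C3 drops to a single bond. O9-C5 rises to a double bond and C5-O6 drops to a single bond. That list is fixed, so I can move on.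

How high should the climb be? Before any number, I turn to a blind forecast. The forecaster reasoned that the trifluoromethyl group would pull density from the ether oxygen and weaken its donation into the double bond. The methyl group on C7 should help modestly. The chlorine on the ring should make the oxidant a slightly better electrophile. The forecaster concluded that the barrier should be that of a moderately substituted alkene.

And how far down should the step go? The forecaster argued that trading the weak oxygen-oxygen bond and the carbon-carbon pi bond for two strong carbon-oxygen bonds should send the step strongly downhill. The forecaster expected the new ring and the lost conjugation to take some of that back.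

Now I fix the convention: unless the sentence names something else, read every energy as electronic energy at ωB97M-V/def2-TZVP on geometries from B3LYP-D3(BJ)/def2-SVP in the gas phase and every barrier as measured from the separated molecules. The calculation finds a barrier that comes to 22.8 kcal/mol above the separated molecules, in electronic energy at ωB97M-V/def2-TZVP//B3LYP-D3(BJ)/def2-SVP in the gas phase. On the height of the saddle point, the blind forecast of 15.0 kcal/mol for the barrier in electronic energy above the separated molecules at ωB97M-V/def2-TZVP//B3LYP-D3(BJ)/def2-SVP in the gas phase lies 7.8 kcal/mol under the calculated value.

So where does my count start? The separated molecules are one zero. I start from the other zero and find a barrier that comes to 27.3 kcal/mol above the complex of the two partners, in electronic energy at ωB97M-V/def2-TZVP//B3LYP-D3(BJ)/def2-SVP in the gas phase. How far apart do the two zeros lie? Counted from the complex of the two partners the barrier in electronic energy at B3LYP-D3(BJ)/def2-SVP in the gas phase is 6.8 kcal/mol higher than counted from the separated molecules. One caution: in a basis of this size each partner borrows the other's basis functions once the two are close, which lowers the complex and the transition state by a few kcal/mol against the separated molecules (basis-set superposition).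

Now I hold the structures still and change the method. Level after level on the same structures (the saddle point and the minima on both sides, from B3LYP-D3(BJ)/def2-SVP), the barrier in electronic energy above the separated molecules in the gas phase reads 11.2 kcal/mol at B3LYP-D3(BJ)/def2-SVP, 25.1 kcal/mol at M06-2X/6-311+G(d,p), 14.6 kcal/mol at PBE0-D3(BJ)/def2-SVP, 20.5 kcal/mol at ωB97X-D/6-311+G(d,p) and 22.8 kcal/mol at ωB97M-V/def2-TZVP. I take the shifts one at a time. First, going from B3LYP-D3(BJ)/def2-SVP to PBE0-D3(BJ)/def2-SVP//B3LYP-D3(BJ)/def2-SVP, in electronic energy in the gas phase, raises the barrier, counted from the separated molecules, by 3.4 kcal/mol. Next, going from B3LYP-D3(BJ)/def2-SVP to ωB97X-D/6-311+G(d,p)//B3LYP-D3(BJ)/def2-SVP, in electronic energy in the gas phase, raises the barrier, counted from the separated molecules, by 9.3 kcal/mol. Then, going from B3LYP-D3(BJ)/def2-SVP to M06-2X/6-311+G(d,p)//B3LYP-D3(BJ)/def2-SVP, in electronic energy in the gas phase, raises the barrier, counted from the separated molecules, by 13.9 kcal/mol.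

That settles the saddle point, so I go on to where the step leads. The step shows a reaction energy that comes to -61.2 kcal/mol between the minima at the two ends of the path, in electronic energy at ωB97M-V/def2-TZVP//B3LYP-D3(BJ)/def2-SVP in the gas phase. The same minima carry a reaction energy that comes to -61.5 kcal/mol between the minima at the two ends of the path, in electronic energy at B3LYP-D3(BJ)/def2-SVP in the gas phase. The step also has a reaction energy that comes to -54.8 kcal/mol between the separate, relaxed molecules of the two sides, in electronic energy at ωB97M-V/def2-TZVP//B3LYP-D3(BJ)/def2-SVP in the gas phase. The blind forecast of -52.0 kcal/mol for the reaction energy in electronic energy between the separate, relaxed molecules of the two sides at ωB97M-V/def2-TZVP//B3LYP-D3(BJ)/def2-SVP in the gas phase lies 2.8 kcal/mol over the calculated value.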